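A: Start with the drawing, `C=[CH:9][C:8](C)(OC[CH:6]=[O:4])[OH:7]`. C8 carries four different things: a methyl group, the hydroxyl O7-H7, the vinyl group through C9, and an ether oxygen. That ether oxygen leads over one methylene group to the aldehyde carbon C6, which is double-bonded to O4.

B: And the product?

A: `C=[CH:9][CH:6](CO[C:8](C)=[O:7])[OH:4]`. The vinyl group now sits on C6, and O4 carries the former H7. C8 keeps its methyl group and the ether oxygen.

B: Then the bookkeeping is short. C6-C9 forms and O4-H7 forms. C8-C9 breaks and O7-H7 breaks. As drawn, C8-O7 rises to a double bond and C6-O4 drops to a single bond.

A: The reacting atoms C9, C8, O7, H7, O4 and C6 make a ring of six atoms at the transition state.

B: What would one expect from the structures alone?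

A: A forecaster who saw only the structures gave a line of thought. The forecaster reasoned that cutting a carbon-carbon single bond in a neutral molecule should be costly even with cyclic help. It thought the vinyl carbon would be a poor leaving group and the aldehyde only a moderate taker, so the barrier was expected to be high.

B: And the sequence?

A: The forecaster argued that the departure of H7 should leave O7 alkoxide-like, and that this would push C9 out. The hydrogen was therefore expected to move to O4 before the new carbon-carbon bond is made. The forecaster pictured a path in two stages, a hydrogen stage and then a carbon stage, that would pass over one transition state. It also expected the step to release energy, so the transition state should sit in the middle of the path.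

B: Then let us walk the path. Conventions before anything else.

A: Throughout, energies are given in electronic energy at B3LYP-D3(BJ)/def2-SVP in the gas phase, unless something else is named, and a barrier is counted from the minimum at the reactant end of the path. Also, the bond orders are of Wiberg's kind, in the IAO basis.

B: Take a point on the way up. Where do the vinyl carbon and the hydrogen stand there?

A: In the calculation, 25% into the stretch of the path in which the bonds change, the electronic energy at B3LYP-D3(BJ)/def2-SVP in the gas phase stands at 25.6 kcal/mol above the minimum at the reactant end of the path; C6-C9 is 2.05 Å long (bond order 0.25), O4-H7 is 1.55 Å long (0.15), C8-C9 is 1.62 Å long (0.88), O7-H7 is 0.99 Å long (0.72).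

B: Next I want the top of the path. How high is it?

A: The path's own level gives a barrier in electronic energy above the minimum at the reactant end of the path at B3LYP-D3(BJ)/def2-SVP in the gas phase that comes to 41.9 kcal/mol. A second level on the same geometry yields a barrier in electronic energy above the minimum at the reactant end of the path at ωB97M-V/def2-TZVP//B3LYP-D3(BJ)/def2-SVP in the gas phase that comes to 47.3 kcal/mol.

B: So, on the height.

A: The blind forecast of 38.0 kcal/mol for the barrier in electronic energy above the minimum at the reactant end of the path at B3LYP-D3(BJ)/def2-SVP in the gas phase was 3.9 kcal/mol too low.

B: Where on the path does that top lie?

A: By the computed bond orders, the transition state lies at 52% of the stretch of the path in which the bonds change. As to its position, the blind forecast that the transition state would be central holds: judged by how far the bond changes have come, the transition state is central.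

B: Now the two bonds to H7. How do they relate?

A: The computed path shows that along the path O4-H7 and O7-H7 change together.

B: And the hydrogen against the new carbon-carbon bond?

A: Concerning that sequence, the blind forecast that O4-H7 would change before C6-C9 along the path has the numbers leaning against it: the bond orders at the point on the way up put C6-C9 ahead, though it does not lead by enough on every measure for a firm call.

B: What about the number of stages?

A: On the form of the path, the forecast that the path would run in two stages does not hold: the path has a single stage.

B: Finish at the product end. Look at the vinyl carbon between its two partners, and at H7 between its two oxygens.

A: At the far end of the stretch, 98% into the stretch of the path in which the bonds change, the electronic energy at B3LYP-D3(BJ)/def2-SVP in the gas phase stands at 1.6 kcal/mol above the minimum at the reactant end of the path; C6-C9 is 1.56 Å long (bond order 0.96), O4-H7 is 0.97 Å long (0.75), C8-C9 is 2.30 Å long (0.07), O7-H7 is 1.62 Å long (0.12).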